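The bonds to be made and broken are read off the labelled reaction `C[C:6]1=[C:5](c2ccc(Br)cc2)[CH2:9][S:3](=O)(=O)[CH2:2]1>>C[C:6]([C:5](c1ccc(Br)cc1)=[CH2:9])=[CH2:2].O=[S:3]=O`. As drawn, from left to right, this step is a cheletropic loss of sulfur dioxide from a 3-sulfolene to a diene. The reactant `C[C:6]1=[C:5](c2ccc(Br)cc2)[CH2:9][S:3](=O)(=O)[CH2:2]1` is a five-membered ring of four carbon atoms and one sulfur atom. Going round the ring, S3 is bonded to the methylene carbon C2, C2 to C6, C6 to C5 by the one carbon-carbon double bond of the ring, C5 to the methylene carbon C9, and C9 back to S3. S3 carries two oxygen atoms, each drawn with a double bond, which makes the ring a cyclic sulfone. C6 bears a methyl group. C5 bears a phenyl ring with a bromine atom at the para position. C2 and C9 each hold two hydrogen atoms and one single bond to sulfur. The two bonds that break are C9-S3 and C2-S3, both at the same sulfur atom. No new connection between atoms forms in this step; the carbon skeleton changes only in its bond orders. C9-C5 rises to a double bond, C6-C2 rises to a double bond, and C5-C6 drops to a single bond. The bonds from C6 to the methyl group and from C5 to the phenyl ring stand outside these changes, as do the carbon-hydrogen bonds at C2 and C9 and the sulfur-oxygen bonds. The ring is gone in the products: the open-chain diene `C=C(C)C(=C)c1ccc(Br)cc1` has two new terminal methylene double bonds, and sulfur dioxide `O=[S:3]=O` leaves S3 with its two oxygen atoms and no carbon. Counted from the reactant at its lowest located minimum; in this class one molecule passes through the saddle point; all at B3LYP-D3(BJ)/def2-SVP, geometries and harmonic frequencies too, as an ideal gas at 298.15 K and 1 atm. A Gibbs free energy of activation adds to the electronic barrier the changes in zero-point energy, thermal enthalpy and, times minus the temperature, entropy. The barrier goes from 20.4 kcal/mol in electronic energy to 17.5 kcal/mol in free energy: by -2.9 kcal/mol. The entropy term alone comes to -1.2 kcal/mol: a single molecule keeps its translation and nearly all its rotation on the way to the saddle point. 488 reactions of the class are counted: their median correction is -2.6 kcal/mol, and four of five run from -3.3 kcal/mol to -1.8 kcal/mol; here it lies inside that range. Among these reactions a correction of -2.6 kcal/mol brought the electronic barrier to the one in free energy, within a margin of 0.8 kcal/mol, in at least four cases in five. Here: 17.8 kcal/mol with the median correction, 17.5 kcal/mol by the calculation: 0.3 kcal/mol apart, inside the margin. With the geometries unchanged, a better level, ωB97M-V/def2-TZVP, gives this step an electronic barrier of 35.0 kcal/mol.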